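The first thought of a forecaster shown only the structures would be the electronic match between the two reacting molecules. The step in question is drawn as `C[N+:6](=[CH2:3])[N-:5]C(=O)C(F)(F)F.CO[CH:1]=[CH2:8]>>CO[C@H:1]1[CH2:3][N:6](C)[N:5](C(=O)C(F)(F)F)[CH2:8]1`. The step drawn here, read from left to right, is a 1,3-dipolar cycloaddition of an azomethine imine to an alkene. Partner A is `[CH2:3]=[N+:6](C)[N-:5]C(=O)C(F)(F)F`, which bears C3, N5 and N6, and partner B is `[CH2:8]=[CH:1]OC`, which bears C1 and C8. Read from the drawing, N5 carries the trifluoroacetyl group, N6 carries a methyl group and a formal positive charge, and C1 carries the methoxy group. Two bonds form, C3-C1 and N5-C8. The product holds a five-membered ring.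

The forecaster reasoned that the trifluoroacetyl group should pull density out of the anionic nitrogen. It reasoned that the cationic nitrogen should keep C3 electrophilic. The methoxy group was thought to donate into the double bond and to concentrate nucleophilic character on C8. The forecaster expected the alkene to donate into the empty orbital of the dipole. It argued that neither forming bond could run far ahead of the other. A lead by N5-C8 would build charge at both C1 and C3. A lead by C3-C1 would leave C8 without stabilisation, though the forecaster mistook it for a bare carbanion when, with the alkene as the donor, it would be a carbocation. Both bonds should therefore stand at long and similar distances at the saddle point. The forecaster expected C3-C1 to be slightly the longer of the two because carbon-carbon bonds are longer in general. The forecaster reasoned that the strong pairing of the partners should hold the barrier down, while the mismatched pairing of ends should push it up. It concluded that long forming bonds and a large release of energy should place the transition state early.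

The calculation can now be taken one question at a time, with geometry ahead of energy. The transition state examined has the endo shape. Along the path the bonds change in one stage, and the saddle point has a single imaginary frequency of 396i cm-1. Within that mode, of the stretching of the two forming bonds in the imaginary mode, C3-C1 makes up 74%. At the carbon end of the dipole the optimised structure has C3-C1 at 2.11 Å at the transition state. The forecast of 2.30 Å for C3-C1 proved 0.19 Å too long. At the nitrogen end the same structure has N5-C8 at 2.25 Å. The forecast of 2.20 Å for N5-C8 proved 0.05 Å too short, which counts as a hit. The finished ring then carries C3-C1 at 1.53 Å at the product end of the path and N5-C8 at 1.48 Å.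

For what comes now, the bond orders are of Wiberg's kind, in the IAO basis and the charges are IAO charges, at B3LYP-D3(BJ)/def2-SVP. How far have the bonds come at the saddle point? The two forming bonds show a C3-C1 bond order of 0.41 at the transition state and an N5-C8 bond order of 0.30. Inside the partners, the structure has a C3-N6 bond order of 1.35 and a C1-C8 bond order of 1.47. C3-C1 stands at 42% of its change in bond order, and N5-C8 stands at 31% of its change in bond order. On average the two forming bonds stand at 36% of their change in bond order. The blind forecast that the transition state would be early holds: the saddle point is early.

Energy is the remaining question. Here the level is ωB97M-V/def2-TZVP//B3LYP-D3(BJ)/def2-SVP in the gas phase, energies are told in enthalpy and a barrier is measured from the complex of the two partners, save where something else is named. Partner A has the HOMO of partner A at -6.8 eV at B3LYP-D3(BJ)/def2-SVP and the LUMO of partner A at -2.4 eV at B3LYP-D3(BJ)/def2-SVP. Partner B has the HOMO of partner B at -6.3 eV at B3LYP-D3(BJ)/def2-SVP and the LUMO of partner B at 0.9 eV at B3LYP-D3(BJ)/def2-SVP. For the frontier orbitals, the gap from the HOMO of partner B to the LUMO of partner A at B3LYP-D3(BJ)/def2-SVP, 4.0 eV, is smaller than the gap from the HOMO of partner A to the LUMO of partner B at B3LYP-D3(BJ)/def2-SVP, 7.6 eV. In a split of the saddle point into its two partners, the 18.2 kcal/mol of electronic energy to distort partner A, the 10.7 kcal/mol of electronic energy to distort partner B and the electronic interaction energy of -17.7 kcal/mol between them add up to the barrier of 11.2 kcal/mol in electronic energy above the separated molecules at B3LYP-D3(BJ)/def2-SVP in the gas phase. The step as a whole carries a reaction energy that comes to -34.6 kcal/mol between the minima at the two ends of the path, in enthalpy at ωB97M-V/def2-TZVP//B3LYP-D3(BJ)/def2-SVP in the gas phase. The calculation arrives at a 19.9 kcal/mol barrier above the complex of the two partners, in enthalpy at ωB97M-V/def2-TZVP//B3LYP-D3(BJ)/def2-SVP in the gas phase. The blind forecast of 14.0 kcal/mol for the barrier in enthalpy above the complex of the two partners at ωB97M-V/def2-TZVP//B3LYP-D3(BJ)/def2-SVP in the gas phase proved 5.9 kcal/mol too low.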